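In `CC(C[CH:3](C)C)[CH:7]=[O:9]>>CC1C[C:3](C)(C)[CH:7]1[OH:9]` an aldehyde group supplies C7 and O9, and the carbon next to C7 is a methine carbon bearing a methyl group. What changes in this step is this: a carbon-carbon bond forms, a hydrogen-oxygen bond forms, a carbon-hydrogen bond breaks and a carbon-oxygen double bond becomes a single bond; the class of this step holds steps that start from one molecule, taken from two public data sets and computed anew, that share one pattern of such changes with it. The class takes in which changing bonds share an atom and leaves out all else in a structure; in size the members go up to 10 non-hydrogen atoms. The reactant is an open-chain saturated aldehyde, and C7-O9 is the one double bond it contains. From the methine carbon beside C7, a methylene group leads on to C3, a second methine carbon, which bears two methyl groups and the hydrogen H3. The chain between C3 and C7 therefore holds two carbons, the methine carbon and the methylene group. At the aldehyde end, C7 bears one hydrogen and O9 bears none. In the step, C3-H3 breaks and O9-H3 forms, which places H3 on the oxygen. C7-O9 drops to a single bond, and C3-C7 forms between the tertiary carbon and the carbonyl carbon. At the saddle point, C3, H3, O9 and C7 make up a ring of four atoms. The product is an alcohol with a new ring of four carbons, in which C3 bears two methyl groups and no hydrogen and C7 bears a hydroxyl group. The two barriers told here count from the minimum at the reactant end of the path; in this class one molecule passes through the saddle point; all at B3LYP-D3(BJ)/def2-SVP in the gas phase, the geometries and harmonic frequencies too. A barrier with zero-point energy is the electronic barrier plus the change in the energy that vibrations retain at absolute zero. With zero-point energy the barrier of this step reads 82.9 kcal/mol, in electronic energy 86.3 kcal/mol: they differ by the correction, -3.4 kcal/mol. The class is counted over 96 steps: their median correction is -3.5 kcal/mol, and four in five of them fall between -4.5 kcal/mol and -2.6 kcal/mol; the step told here lies inside that range. For a further step of the class: its electronic barrier less 3.5 kcal/mol, margin 1.0 kcal/mol: enough in at least four of five counted steps. The rule's answer for this step is 82.8 kcal/mol, the calculated barrier 82.9 kcal/mol; they part by 0.1 kcal/mol: inside the margin.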